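Start with the drawing and look at what sits on the reacting atoms in `CC(=O)O/[CH:9]=[CH:7]/[CH:3]=[CH2:2].C[C:5](c1ccccc1)=[S:8]>>CC(=O)O[C@H:9]1[CH:7]=[CH:3][CH2:2][S:8][C@:5]1(C)c1ccccc1`: C9 carries the oxygen of an acetate ester, and C5 carries a methyl group and a phenyl ring. The step drawn here, read from left to right, is a hetero-Diels-Alder reaction of a diene with a thiocarbonyl compound.

What do you have on the left of the arrow? The diene `CC(=O)O/[CH:9]=[CH:7]/[CH:3]=[CH2:2]` is an open chain of four carbons, C9, C7, C3 and C2, with its double bonds at C9-C7 and C3-C2. C9, C7 and C3 each hold one hydrogen, and C2 is a methylene end. The thiocarbonyl compound `C[C:5](c1ccccc1)=[S:8]` has its double bond at C5-S8, and S8 has no other neighbour.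

And on the right? You find one molecule, `CC(=O)O[C@H:9]1[CH:7]=[CH:3][CH2:2][S:8][C@:5]1(C)c1ccccc1`, built on a six-membered ring of C9, C7, C3, C2, S8 and C5, with sulfur as its one heteroatom.

Which bonds are new? C9-C5 forms, and it joins the ester-bearing carbon to the carbon bearing methyl and phenyl. C2-S8 forms as well, and it places sulfur between C2 and C5.

Which bonds are gone? No pair of labelled atoms comes apart outright. C5-S8, C9-C7 and C3-C2 each drop to a single bond, while C7-C3 rises to a double bond, the only one in the new ring. C9 and C5, now neighbours, are both drawn as stereocentres, and C2 is a ring methylene bonded to S8.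

Reaction energies are differences between the separate, relaxed molecules of the two sides; the geometries come from B3LYP-D3(BJ)/def2-SVP and stay the same at both levels; electronic energies in the gas phase are used throughout.

This step's reaction energy reads -32.4 kcal/mol at B3LYP-D3(BJ)/def2-SVP and -37.5 kcal/mol at ωB97M-V/def2-TZVP; the shift is -5.1 kcal/mol.

Among the 160 steps counted for this class, the shift has a median of -3.8 kcal/mol, eight of ten from -5.9 kcal/mol to -1.6 kcal/mol; this step is among those counted and lies inside that span.

For a further step in this class, the class's rule gives that step's reaction energy at ωB97M-V/def2-TZVP as the one at B3LYP-D3(BJ)/def2-SVP less 3.8 kcal/mol, usually to within 2.2 kcal/mol, that span's farthest reach from its median; that margin is on the change of level alone; the margin, 2.2 kcal/mol, is more than half of the median's 3.8 kcal/mol: the rule tells which way the reaction energy shifts rather than by how much.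

Worked on this step, -32.4 kcal/mol less 3.8 kcal/mol makes -36.2 kcal/mol, where ωB97M-V/def2-TZVP gives -37.5 kcal/mol; the difference, 1.3 kcal/mol, is inside the margin; without the median shift the two values lie 5.1 kcal/mol apart.

How often such an estimate holds was counted on some computed cases of the class; for further cases it may hold less often.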